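Study notes on one step: `c1csc2c1CCN(C[CH:5]=[CH2:1])[C@H]2c1ccccc1.Fc1ccc(cc1)[C:2]#[N+:7][O-:3]>>c1csc2[C@@H](N(CCc12)C[C@@H:5]1[O:3][N:7]=[C:2](c2ccc(F)cc2)[CH2:1]1)c1ccccc1`.

On seeing the structures the forecaster thought that both new bonds should form in one step, with no intermediate. The forecaster saw the structures, the bonds that change, the method and what was asked, and no number. Read left to right, the step is a cycloaddition of a nitrile oxide to a terminal alkene.

C1 is the terminal methylene carbon of the alkene and C5 is the alkene carbon that bears the substituent. That substituent is a methylene group joined to the ring nitrogen of the tertiary amine. C2 is the carbon of the nitrile oxide and O3 is its oxygen, with N7 between them. The fluorophenyl ring sits on C2. In the product C1-C2 and C5-O3 are the new bonds, and C2, N7, O3, C5 and C1 make up the new ring.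

The forecaster judged the methylene substituent to be only weakly withdrawing. It reasoned that the alkene would behave like a simple monosubstituted one. It expected that substituent to add some hindrance at C5. The forecaster expected C1-C2 to be the shorter forming bond at the saddle point, because carbon-carbon overlap at the unhindered terminus should be favourable. It expected O3 to stay farther from C5, because that carbon should be the more hindered one.

The forecaster thought the para-fluorophenyl group would change the dipole's reactivity only slightly. The forecaster assumed an intrinsic barrier like that of the smallest nitrile oxide and alkene partners. It reasoned that the thiophene ring, the phenyl ring and the amine could make attractive contacts with the fluorophenyl ring at the transition state. It concluded that this attraction should bring the barrier below that intrinsic value.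

Now the calculation. Both energies and geometries come from OrbMol v2, which is a neural network potential. The potential stands in for ωB97M-V/def2-TZVPD. A small network trained on similar steps at the potential's target DFT level corrected both geometries and energies. The measure is gas-phase electronic energy, from the separate molecules. The step as drawn comes with an energy of reaction of -54.1 kcal/mol, between the isolated, relaxed molecules of the two sides. The transition state carries a 10.4 kcal/mol barrier. The blind forecast of 9.0 kcal/mol for the barrier ended up 1.4 kcal/mol too low. The path was traced from one starting conformer.

Next, the bonds themselves. Wiberg bond orders and charges come from GFN2-xTB. On the bonds present in the reactants, the computation yields a C1-C5 bond order of 1.69 at the saddle point, a C2-N7 bond order of 2.04 and an N7-O3 bond order of 1.38. The two bonds being made show a C1-C2 bond order of 0.27 and a C5-O3 bond order of 0.18.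

For reference, the finished ring has C1-C2 measuring 1.51 Å at the product end and C5-O3 at 1.45 Å in the path's last minimum.

Now the distances. The forming carbon-carbon bond shows a C1-C2 distance of 2.18 Å at the saddle. The guess of 2.22 Å for C1-C2 turned out 0.04 Å too long. On the oxygen side the geometry has C5-O3 at 2.29 Å in the transition structure. The guess of 2.42 Å for C5-O3 lay 0.13 Å too long.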